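The reaction as drawn is `C[C:6]1=[CH:2][CH2:8][C:4](c2ccc(C(F)(F)F)cc2)=[CH:10][CH2:3]1>>C[c:6]1[cH:2][cH:8][c:4](-c2ccc(C(F)(F)F)cc2)[cH:10][cH:3]1.[H][H]`. Its reactant, `C[C:6]1=[CH:2][CH2:8][C:4](c2ccc(C(F)(F)F)cc2)=[CH:10][CH2:3]1`, is a six-membered carbocycle with two substituents: a methyl group and a phenyl group that carries a trifluoromethyl group para to the bond joining the two rings. The methyl group sits on C6 and the aryl group on C4. Each of these two carbons is one end of a ring double bond: C6 is doubly bonded to C2, and C4 to C10. C2 and C10 each carry one hydrogen and no other group. The remaining ring atoms, C8 and C3, are methylene carbons, and these are the carbons that give up hydrogen: H8 sits on C8, H3 on C3. C8 has C2 and C4 as its ring neighbours, so the aryl-bearing carbon stands next to it. C3 has C6 and C10 as its ring neighbours, so the methyl-bearing carbon stands next to that one. Each methylene carbon thus has one substituted neighbour and one neighbour that bears only hydrogen.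

The step drawn here, read from left to right, is a loss of dihydrogen from a cyclohexa-1,4-diene to an arene.

One new bond forms, H8-H3, and two bonds break, H8-C8 and C3-H3. The two departing hydrogens start on carbons that have two ring atoms between them, whichever way round the ring one counts, and they leave as `[H][H]`. The second hydrogen on each of C8 and C3 stays in place and ends as the single hydrogen on that ring carbon. The ring bonds change as well: C8-C2, C8-C4, C6-C3 and C3-C10 gain double-bond character, and C2-C6 and C10-C4, the double bonds of the diene, become bonds of the arene ring. The bond from C6 to the methyl group and the bond from C4 to the aryl group remain in the product, `C[c:6]1[cH:2][cH:8][c:4](-c2ccc(C(F)(F)F)cc2)[cH:10][cH:3]1`, which carries the same two substituents on the same carbons. A path was followed from the saddle point down to both ends, the diene on one side and the arene with dihydrogen on the other. How far have H8-H3, H8-C8 and C3-H3 come at the saddle point, and where does that stand among the steps of its class?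

At B3LYP-D3(BJ)/def2-SVP in the gas phase: electronic energies, counted from the minimum at the reactant end of the path; a bond's progress is the share made of its change in Wiberg bond order between the path's two ends. 46.3 kcal/mol is the barrier, -1.6 kcal/mol the reaction energy. At the saddle point H8-H3 measures 1.03 Å (bond order 0.43), H8-C8 measures 1.50 Å (bond order 0.46) and C3-H3 measures 1.51 Å (bond order 0.45). At the saddle point the three forming and breaking bonds have come 48% of their way on the mean; its class, 45 steps computed alike, has a median of 47%, with eight of ten from 46% to 48%: this step lies at the upper edge of that span, within a point of its end. Cut in two at their median reaction energy, -3.4 kcal/mol, these steps part so: the more downhill half has its saddle points at a median of 46%, the other half at 48%: in this class the bonds have come less far at the saddle points of the more downhill steps; this step is of the less downhill half. Taken class by class, 87 classes computed alike: the classes' saddle points lie at a median of 27% in the third with the most downhill median reaction energies (-107.9 kcal/mol to -31.5 kcal/mol), 39% in the middle third, 51% in the third at the uphill end (-9.5 kcal/mol to +39.7 kcal/mol); this step's class, at -3.4 kcal/mol, belongs to the last third; for related steps textbooks know this direction, the more downhill the earlier the saddle point, as the Hammond postulate. Eight of ten or more of the steps of this step's class keep within one point of its median; allow for as much on a next step of the class; less far the more downhill that next step is.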